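`C/[CH:1]=[N:2]\C[CH2:4][O:9]N`

On the drawn imine, C1 bears a methyl group and a hydrogen, N2 bears a methylene carbon that leads on to C4, a second methylene, and O9 bears an amino group: `C/[CH:1]=[N:2]\C[CH2:4][O:9]N>>C[C@@H:1]([N:2]1C[CH2:4]1)[O:9]N`. The steps classed with this one are steps that start from one molecule, taken from a public data set and computed anew; they share one pattern of bonds with it: a carbon-nitrogen bond forms, a carbon-oxygen bond forms, a carbon-oxygen bond breaks and a carbon-nitrogen double bond becomes a single bond. In the steps of one class the same bonds change and the same ones share an atom; the members have at most 9 non-hydrogen atoms. The reactant is a single open-chain molecule, with an imine at one end and an alkoxyamine at the other. C1-N2 is the double bond of the imine, and C4-O9 is the single bond that links the carbon chain to the oxygen. Two bonds form: C4-N2 closes onto the nitrogen, and C1-O9 joins the oxygen to the imine carbon. C4-O9 breaks, and C1-N2 drops to a single bond. At the saddle point, C1, N2, C4 and O9 form a ring of four atoms. The product holds a new three-membered ring, an aziridine made up of N2, C4 and the unlabelled methylene carbon. C1 is now a saturated carbon with four different neighbours, the methyl group, a hydrogen, N2 and O9, and it is drawn as a stereocentre. O9 now links C1 to the amino group. The geometries come from B3LYP-D3(BJ)/def2-SVP; the barriers, electronic energies in the gas phase, count from the minimum at the reactant end of the path. The barrier of this step: 70.5 kcal/mol at B3LYP-D3(BJ)/def2-SVP; 73.6 kcal/mol at ωB97M-V/def2-TZVP; the move, +3.1 kcal/mol. For that change the class's median is +0.9 kcal/mol over 74 steps computed alike; eight of ten lie between -3.3 kcal/mol and +3.1 kcal/mol; this step lies at the upper edge of that span. Here the allowance outweighs the class's median move, +0.9 kcal/mol; the barrier at ωB97M-V/def2-TZVP of a next step computed alike is estimated by its barrier at B3LYP-D3(BJ)/def2-SVP with the class's median added, give or take 4.2 kcal/mol: it held in eight of ten or more of these steps. If nothing is added, this step's barrier at B3LYP-D3(BJ)/def2-SVP is 3.1 kcal/mol off the one at ωB97M-V/def2-TZVP; the sum with the median, 71.4 kcal/mol, is 2.2 kcal/mol off, within the allowance. The 74 steps counted include this step.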